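`COC(=O)C[C:8]#[N+:1][S-:3].c1cncc([C:9]#[CH:7])c1`

Look at the one thing that differs between these two reactions: the group on C8. In `COC(=O)C[C:8]#[N+:1][S-:3]` C8 carries a (methoxycarbonyl)methyl group, with a methylene link between C8 and the ester group; in `CCCC#[N+][S-]` it carries a propyl chain. The partner is the same in both, the alkyne `C#Cc1cccnc1`.

Where does the group sit relative to the reacting atoms? Right on one of them. Write the reaction out and you can see it: `COC(=O)C[C:8]#[N+:1][S-:3].c1cncc([C:9]#[CH:7])c1>>COC(=O)C[c:8]1[n:1][s:3][c:9](-c2cccnc2)[cH:7]1`. C8-C7 forms, and S3-C9 forms in the same step, so a ring closes. C8 is an atom that takes on a new bond, and the group is attached directly to it.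

So what is open? What does this change do to the barrier? How far has C8-C7, the new bond on the very atom that bears the group, come at the transition state? How far has the other new bond come? And where does each reaction end?

Take the barrier. What follows is electronic energy at ωB97M-V/def2-TZVP on geometries from B3LYP-D3(BJ)/def2-SVP in the gas phase wherever nothing else is named, with each barrier counted from the separated molecules. With the two groups on C8 in place, from the (methoxycarbonyl)methyl member to the propyl member the barrier in electronic energy above the separated molecules at ωB97M-V/def2-TZVP//B3LYP-D3(BJ)/def2-SVP in the gas phase goes up by 1.3 kcal/mol, from 10.2 kcal/mol to 11.5 kcal/mol.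

Now you can put the two transition states side by side. The bond orders are of Wiberg's kind, in the IAO basis, at B3LYP-D3(BJ)/def2-SVP. Where on the path does each saddle point stand? The transition state is early in both members. Begin with the bond at the substituted carbon: how far has C8-C7 come in each member? Then S3-C9: how far has that one come? And how evenly do the two bonds change? In the calculation, the two members are about the same in the mean share of their change in bond order that the two forming bonds have made, the share of its change in bond order that C8-C7 has made, the share of its change in bond order that S3-C9 has made and the synchronicity, all at the transition state.

Where does the step end? Both products hold a five-membered ring of three carbons, a nitrogen and a sulfur. Computed for each whole reaction, the reaction energy in electronic energy between the separate, relaxed molecules of the two sides at ωB97M-V/def2-TZVP//B3LYP-D3(BJ)/def2-SVP in the gas phase for the propyl member, -84.7 kcal/mol, is higher than that for the (methoxycarbonyl)methyl member, -89.1 kcal/mol.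

How far does the effect on the barrier hang on the method? You can judge that for yourself from the method that built the geometries: the barrier in electronic energy above the separated molecules at B3LYP-D3(BJ)/def2-SVP in the gas phase for the (methoxycarbonyl)methyl member, 4.1 kcal/mol, is lower than that for the propyl member, 5.8 kcal/mol.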